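Let us put `N[c:4]1[n:9][cH:3][nH][c:1]1N` on the board and read it as drawn. It is a five-membered ring with two nitrogens. C1 and C4 are neighbours in the ring, and each carries an amino group. C3 carries a hydrogen and sits between N9 and the ring nitrogen that bears a hydrogen. That same nitrogen also links C3 to C1. The product is `N[C:4]1=[N:9][CH:3]2N[C:1]12N`. One bond is drawn new, C1-C3, which forms across the ring. Nothing leaves and nothing is added, so we are looking at an isomerisation. As drawn, the product has a three-membered ring of two carbons and the nitrogen with the hydrogen, and it shares an edge with a four-membered ring that holds the double bond of C4 to N9.

What would one say from the structures alone? The forecaster reasoned that the product should lie very high in energy, and it reasoned that the delocalised ring of the reactant would be given up on the way. The forecaster concluded that the transition state should therefore look like the product, with both carbons expected to be already close to tetrahedral. It pictured the motion as a single event in which no intermediate would appear. The forecaster judged that the amino groups would give scant help. The barrier was expected to be very large, at least as large as the cost of the reaction.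

Now we walk the path from the reactant end. Two conventions come with us: unless something else is named, an energy here is an electronic energy at B3LYP-D3(BJ)/def2-SVP in the gas phase, and a barrier is counted from the minimum at the reactant end of the path, and by bond order is meant the Wiberg bond order in the IAO basis, by charge the IAO charge.

The thing to watch is the distance between the two carbons that are to be joined. Where do they stand at the top of the profile? In the calculation, at 5% of the stretch of the path in which the bonds change the electronic energy at B3LYP-D3(BJ)/def2-SVP in the gas phase is 89.2 kcal/mol above the minimum at the reactant end of the path, with C1-C3 at 1.93 Å (bond order 0.26). On the location of the saddle point, the blind forecast that the transition state would be late does not hold: judged by how far the bond changes have come, the transition state is early.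

How high is that top? The path's own profile shows a barrier in electronic energy above the minimum at the reactant end of the path at B3LYP-D3(BJ)/def2-SVP in the gas phase that comes to 89.2 kcal/mol. A single-point energy on the same geometries yields a barrier in electronic energy above the minimum at the reactant end of the path at ωB97M-V/def2-TZVP//B3LYP-D3(BJ)/def2-SVP in the gas phase that comes to 85.9 kcal/mol. The blind forecast of 80.0 kcal/mol for the barrier in electronic energy above the minimum at the reactant end of the path at B3LYP-D3(BJ)/def2-SVP in the gas phase lies 9.2 kcal/mol under the calculated value.

Next we move on to the product end and look at the same pair of carbons again, and at the energy that goes with them. Close to the end of the stretch, at 93% of the stretch of the path in which the bonds change the electronic energy at B3LYP-D3(BJ)/def2-SVP in the gas phase is 68.5 kcal/mol above the minimum at the reactant end of the path, with C1-C3 at 1.52 Å (bond order 0.88).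

One question is left on the board: does the profile between these two points hold any stop of its own? As for the shape of the profile, the blind forecast that the path would run in one stage holds: the path has a single stage.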